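Which bonds have to be made and broken, by their atom labels, in `C[C@@:2](C=O)([CH3:8])[N+:9](C)(C)[O-:4]>>C[C:2](C=O)=[CH2:8].C[N:9](C)[OH:4]`? As drawn, from left to right, this step is a Cope elimination.

One bond forms, H8-O4, and two break, H8-C8 and C2-N9. H8 passes from C8 to O4, and C8-C2 rises to a double bond.

What is the molecule on the left? It is one amine oxide, `C[C:2]([CH3:8])(C=O)[N+:9](C)(C)[O-:4]`. N9 bears a formal positive charge and O4 a formal negative charge; N9 is bonded to O4, to C2 and to two methyl groups.

What sits at the reacting carbons? C2 carries N9, C8, a further methyl group and an aldehyde group. C8 is a methyl carbon, and H8 is one of its three hydrogens.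

What stands on the right? There are two neutral molecules. One is the aldehyde `[CH2:8]=[C:2](C)C=O`, whose carbonyl carbon is bonded to C2 of the C8-C2 double bond. The other is the hydroxylamine `C[N:9](C)[OH:4]`, with two methyl groups on N9 and the former H8 on O4.

Each reaction energy is taken between the separate, relaxed molecules of the two sides; both levels are run on one set of geometries, from B3LYP-D3(BJ)/def2-SVP; electronic energies in the gas phase are used throughout. At B3LYP/def2-SVP this step's reaction energy is -8.4 kcal/mol; at B3LYP-D3(BJ)/def2-SVP it is 0.7 kcal/mol; that is a shift of +9.1 kcal/mol; the reaction energy's sign turns between the two levels. Within the class, over 61 counted steps, shifts run from +6.5 kcal/mol to +10.3 kcal/mol in eight cases of ten, with a median of +8.2 kcal/mol; this step, one of those counted, lies inside that span. For a further step of this class, add 8.2 kcal/mol to its reaction energy at B3LYP/def2-SVP to estimate the one at B3LYP-D3(BJ)/def2-SVP, usually to within 2.1 kcal/mol, that span's farthest reach from its median; that margin is on the change of level alone. On this step: -8.4 kcal/mol plus 8.2 kcal/mol gives -0.2 kcal/mol; the value computed at B3LYP-D3(BJ)/def2-SVP is 0.7 kcal/mol; the difference, 0.9 kcal/mol, is inside the margin.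

How often such an estimate holds was counted on some computed cases of the class; for further cases it may hold less often.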